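What happens to the bonds in the step `C[C:3](O)=[O:1].N[CH:8](N)O>>C[C:3](O)([OH:1])[C:8](N)(N)O`, and how should I read the height of its barrier?

Start with the ring at the saddle point: it has four reacting atoms, C3, O1, H8 and C8, and every changing bond runs between two of them. Sorted by what happens to the bonds, this step stands with steps that start from two molecules, from a public data set, recomputed at one level, in which likewise a carbon-carbon bond forms, a hydrogen-oxygen bond forms, a carbon-hydrogen bond breaks and a carbon-oxygen double bond becomes a single bond. Membership goes by the changing bonds and by which of them share an atom, not by what else the molecules bear; the largest member has 10 non-hydrogen atoms.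

Now the two molecules. One, `C[C:3](O)=[O:1]`, is acetic acid: its carboxyl carbon C3 bears a methyl group and a hydroxyl group and is joined to O1 by a double bond. The other, `N[CH:8](N)O`, is built on one carbon, C8, which bears two amino groups, a hydroxyl group and the hydrogen H8. In this step C8-H8 breaks and H8-O1 forms, which places H8 on O1. C8-C3 forms, and this new bond joins the two molecules into one. C3-O1 drops to a single bond. The product, `C[C:3](O)([OH:1])[C:8](N)(N)O`, holds a new carbon-carbon bond between C3 and C8 and a new hydroxyl group made of O1 and the former H8. C3 now bears the methyl group, two hydroxyl groups and C8, while C8 now bears two amino groups, a hydroxyl group and C3.

B3LYP-D3(BJ)/def2-SVP for energies, geometries and harmonic frequencies alike, ideal gases at 298.15 K and 1 atm each; in this class two molecules meet at the saddle point, and barriers count from the separated molecules. A Gibbs free energy of activation adds to the electronic barrier the changes in zero-point energy, thermal enthalpy and, times minus the temperature, entropy. The electronic barrier of this step, 73.9 kcal/mol, becomes 83.5 kcal/mol in free energy: the correction amounts to +9.6 kcal/mol. At the saddle point the two partners travel and tumble as one body; the free motion that is lost shows in the entropy term, +13.1 kcal/mol by itself. 86 of this class's steps give a median correction of +9.3 kcal/mol; their middle four fifths span +7.4 kcal/mol to +10.7 kcal/mol; the step told here lies inside that range. For a further step of the class: its electronic barrier plus 9.3 kcal/mol, margin 1.9 kcal/mol: enough in at least four of five counted steps. On this step the rule predicts 83.2 kcal/mol, the calculation finds 83.5 kcal/mol, 0.3 kcal/mol away, inside the margin.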